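`C/[N+:4]([CH2-:5])=[CH:3]/C#N.C/[CH:8]=[CH:1]/[N+](=O)[O-]>>C[N:4]1[CH2:5][C@H:1]([N+](=O)[O-])[C@@H:8](C)[C@H:3]1C#N`

`C/[N+:4]([CH2-:5])=[CH:3]/C#N.C/[CH:8]=[CH:1]/C#N>>C[N:4]1[CH2:5][C@H:1](C#N)[C@@H:8](C)[C@H:3]1C#N`

The pair shown is made of two reactions of a single class: from left to right as drawn, a 1,3-dipolar cycloaddition of an azomethine ylide to an alkene each time.

The single change between the two structures is the group on C1: a nitro group in the nitro member, a cyano group in the cyano member. Each left-hand side holds two molecules. One is the azomethine ylide, in which N4 bears the methylene end C5 and a double bond to C3. The other is an alkene with its double bond between C8 and C1, a methyl group on C8 and the changed group on C1. Each right-hand side holds one molecule, a saturated five-membered ring of one nitrogen and four carbons. The ring runs N4, C5, C1, C8, C3 and closes back on N4. In both members the right-hand side has two bonds that the left-hand side lacks: C3-C8 and C5-C1. The C8-C1 double bond drops to a single bond, the carbon-nitrogen double bond of the ylide likewise, and the formal charges on N4 and C5 are gone. The changed group is attached directly to C1 on both sides, so it sits on an atom whose bonds change: on the left-hand side on an alkene carbon, on the right-hand side on a ring carbon that carries the new C5-C1 bond and stands next to C8.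

The level B3LYP-D3(BJ)/def2-SVP and the gas phase are common to the four reaction energies; the structures of reactants and products were optimised once, at B3LYP-D3(BJ)/def2-SVP, and their harmonic frequencies come from that level too; lower means more negative or less positive, and a lower member is named only where the two differ by more than 1.0 kcal/mol; for both members the reaction energy is taken between the separate, relaxed molecules of the two sides, right-hand side less left-hand side; in the zero-point-corrected energy each molecule's electronic energy is raised by the zero-point energy of its harmonic vibrations. The reaction energies in electronic energy are -57.3 kcal/mol (the nitro member) and -53.7 kcal/mol (the cyano member), so that the nitro member lies 3.6 kcal/mol lower. The nitro member's reaction energy in the zero-point-corrected energy amounts to -52.0 kcal/mol, the cyano member's to -48.5 kcal/mol; the two differ by 3.5 kcal/mol, with the nitro member the lower. The difference, the cyano member's reaction energy less the nitro member's, is what a formal exchange would cost or give: the cyano member's reaction forwards together with the nitro member's backwards. From electronic energy to the zero-point-corrected energy, +5.3 kcal/mol is the shift of the nitro member's reaction energy and +5.2 kcal/mol that of the cyano member's; the difference was +3.6 kcal/mol and becomes +3.5 kcal/mol: a change of 0.1 kcal/mol. The count for this class covers 381 pairs built from 354 reactions: a reaction energy shifts by 5.2 kcal/mol in the median, a difference by 0.3 kcal/mol (sizes only); eight in ten differences change by 0.6 kcal/mol at most; for the 298 pairs that can be ranked in electronic energy, the ranking in the zero-point-corrected energy is the same in 289, reversed in none and too close to call in 9; that count includes this pair. On a further pair from this class, no correction is applied: the difference in electronic energy is taken over in the zero-point-corrected energy, and eight times out of ten that misses by 0.6 kcal/mol or less; the lower member stays the lower in 289 of 298 pairs that can be ranked; single reaction energies are shifted at least twice as much, 5.2 kcal/mol against 0.3 kcal/mol in the median; whether the harmonic treatment is right in itself, these counts do not say. The rule, applied to this pair, misses by 0.1 kcal/mol, within the 0.6 kcal/mol allowed; the nitro member stays the lower member, in electronic energy and in the zero-point-corrected energy.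

How often such an estimate holds was counted on some computed cases of the class; for further cases it may hold less often.

With the geometries unchanged, a better level, ωB97M-V/def2-TZVP, gives electronic reaction energies of -64.2 kcal/mol for the nitro member and -61.6 kcal/mol for the cyano member.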